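`Clc1cccc([C:4]([CH2:8][CH2:1][CH:7]=[CH2:5])=[CH2:9])c1`

Six carbons carry every change in this step: C9, C4, C8, C1, C7 and C5. In `Clc1cccc([C:4]([CH2:8][CH2:1][CH:7]=[CH2:5])=[CH2:9])c1` they stand as an open chain. C4, which also bears the chlorophenyl ring, is doubly bonded to the methylene end C9 and singly bonded to C8. C8 is joined to C1, C1 to C7, and C7 is doubly bonded to the terminal carbon C5. For the product `Clc1cccc([C:4](=[CH2:8])[CH2:9][CH2:5][CH:7]=[CH2:1])c1` to arise, C5-C9 forms and C1-C8 breaks. C4-C9 drops to a single bond and C8-C4 rises to a double bond. C5-C7 drops to a single bond and C7-C1 rises to a double bond. Stripped of its labels, the product is `C=CCCC(=C)c1cccc(Cl)c1`, the same molecule as the starting material. At the saddle point the reacting atoms form a ring of six atoms, a chair, and this geometry was optimised at B3LYP-D3(BJ)/def2-SVP.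

What has to be known before any barrier can be quoted? The convention comes first: energies are given in electronic energy at B3LYP-D3(BJ)/def2-SVP in the gas phase, unless something else is named, and a barrier is counted from the reactant at its lowest located minimum. How high is the barrier at each of the levels applied to these geometries? How does the reaction energy of a step that returns its own starting material come out? By how much does the barrier differ against the geometry's own level?

On the barriers, with the saddle point and the minima on both sides kept as optimised at B3LYP-D3(BJ)/def2-SVP, the barrier in electronic energy above the reactant at its lowest located minimum in the gas phase comes to 29.8 kcal/mol at B3LYP-D3(BJ)/def2-SVP, 29.2 kcal/mol at B3LYP-D3(BJ)/6-31G(d) and 33.6 kcal/mol at M06-2X/def2-TZVP.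

The reaction energies are the next thing to check. The geometry's own level yields a reaction energy in electronic energy between the separate, relaxed molecules of the two sides at B3LYP-D3(BJ)/def2-SVP in the gas phase that comes to 0.0 kcal/mol. Next stands a reaction energy in electronic energy between the separate, relaxed molecules of the two sides at B3LYP-D3(BJ)/6-31G(d)//B3LYP-D3(BJ)/def2-SVP in the gas phase that comes to 0.0 kcal/mol. Then there is a reaction energy in electronic energy between the separate, relaxed molecules of the two sides at M06-2X/def2-TZVP//B3LYP-D3(BJ)/def2-SVP in the gas phase that comes to 0.0 kcal/mol.

What remains is the size of each shift. For the other basis set, going from B3LYP-D3(BJ)/def2-SVP to B3LYP-D3(BJ)/6-31G(d)//B3LYP-D3(BJ)/def2-SVP, in electronic energy in the gas phase, moves the barrier, counted from the reactant at its lowest located minimum, by 0.6 kcal/mol, which counts as about the same. For the remaining level, going from B3LYP-D3(BJ)/def2-SVP to M06-2X/def2-TZVP//B3LYP-D3(BJ)/def2-SVP, in electronic energy in the gas phase, raises the barrier, counted from the reactant at its lowest located minimum, by 3.8 kcal/mol.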